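Bonds to make and break, read off `CC[N+:7](=[CH2:3])[O-:2].Fc1cc(F)cc([C:4]#[N:6])c1>>CC[N:7]1[CH2:3][N:6]=[C:4](c2cc(F)cc(F)c2)[O:2]1`: C3-N6 and O2-C4 form, and none breaks outright. The step drawn here, read from left to right, is a 1,3-dipolar cycloaddition of a nitrone to a cyano group.

Notes on the partners. One molecule, `[CH2:3]=[N+:7]([O-:2])CC`, is the nitrone, and its reacting atoms are C3, N7 and O2. C3 is a methylene end, doubly bonded to N7. N7 bears an ethyl group and a formal plus charge. O2 is singly bonded to N7 and bears a formal minus charge. The other molecule, `[N:6]#[C:4]c1cc(F)cc(F)c1`, is a benzene ring with a cyano group on one ring carbon and a fluorine atom at each of the two meta positions. In that cyano group, C4 is the carbon, attached to the ring, and N6 is the terminal nitrogen, triple-bonded to C4.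

Now the bond changes. The new C3-N6 bond joins the methylene end to the cyano nitrogen. The new O2-C4 bond joins the nitrone oxygen to the cyano carbon. C3-N7 drops to a single bond. N6-C4 drops to a double bond.

The product is `CC[N:7]1[CH2:3][N:6]=[C:4](c2cc(F)cc(F)c2)[O:2]1`, with a five-membered ring made of O2, N7, C3, N6 and C4. In it, C3 is a methylene group between N7 and N6, C4 stands between O2 and N6 with the difluorophenyl group on it, and N7 and O2 carry no formal charge.

The barriers told here are electronic energies, all at B3LYP-D3(BJ)/def2-SVP; the structures are the gas-phase ones throughout, and a solvent model is laid on them in single-point calculations; as its zero a barrier has the separated molecules. This step's barrier is 6.9 kcal/mol in the gas phase and 11.6 kcal/mol in a conductor-like polarizable continuum model of acetonitrile; that makes a shift of +4.7 kcal/mol. Taking the 56 counted steps of the class together, the same change of medium shifts the barrier by +4.1 kcal/mol in the median, and by +1.6 kcal/mol to +6.2 kcal/mol in eight of ten; this step is one of the counted; it lies within that span. Turning to a further step of this class, its barrier in the gas phase plus 4.1 kcal/mol stands for the one in the conductor-like model of acetonitrile, in most cases within 2.5 kcal/mol, the span's greatest distance from the median; such a margin leaves the continuum model's own error aside; more than half of the median shift is margin here (2.5 kcal/mol of 4.1 kcal/mol): the direction carries to a further step, the size much less so. Taking this step as the case, 6.9 kcal/mol plus 4.1 kcal/mol is 11.0 kcal/mol; in the conductor-like model of acetonitrile the calculation finds 11.6 kcal/mol; the two lie 0.6 kcal/mol apart, inside the margin; without the 4.1 kcal/mol of the rule the gap is 4.7 kcal/mol.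

How often such an estimate holds was counted on some computed cases of the class; for further cases it may hold less often.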